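Start with the bonds to make, reading them off the drawing: `CS(=O)(=O)[C:9]([CH:7]=[CH2:6])=[CH2:1].c1coc([CH:2]=[O:4])n1>>CS(=O)(=O)[C:9]1=[CH:7][CH2:6][C@H:2](c2ncco2)[O:4][CH2:1]1`. Two bonds form, C6-C2 and C1-O4. Nothing comes apart entirely. C6-C7 drops to a single bond, C9-C1 drops to a single bond, C2-O4 drops to a single bond, and C7-C9 rises to a double bond. As drawn, the product ring holds six atoms: C9, C7, C6, C2, O4 and C1, with the methylsulfonyl group still on C9 and the oxazole ring on C2. As drawn, from left to right, this step is a hetero-Diels-Alder reaction of a diene with a heterodienophile.

Anyone planning to make this ring wants a height for the step, and wants to see how far that height depends on the level chosen. The saddle point and the minima on both sides were optimised at B3LYP-D3(BJ)/def2-SVP, and at the saddle point the reacting atoms form a ring of six atoms, endo. Every other level here is a single point on those geometries. How high is the barrier at the geometry's own level? What does each single point give for this one saddle point? And what becomes of the reaction energy? Unless something else is named, barriers are counted from the separated molecules and given in electronic energy, in the gas phase, at B3LYP-D3(BJ)/def2-SVP.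

The climb comes out as a 13.2 kcal/mol barrier above the separated molecules, in electronic energy at B3LYP-D3(BJ)/def2-SVP in the gas phase. Now the single points, one basis set after another. The first gives a 12.7 kcal/mol barrier above the separated molecules, in electronic energy at B3LYP-D3(BJ)/6-31G(d)//B3LYP-D3(BJ)/def2-SVP in the gas phase. The second gives a 17.5 kcal/mol barrier above the separated molecules, in electronic energy at B3LYP-D3(BJ)/def2-TZVP//B3LYP-D3(BJ)/def2-SVP in the gas phase. Then a second functional, again one basis set after another. One single point shows an 11.4 kcal/mol barrier above the separated molecules, in electronic energy at PBE0-D3(BJ)/def2-SVP//B3LYP-D3(BJ)/def2-SVP in the gas phase. The other shows a 14.5 kcal/mol barrier above the separated molecules, in electronic energy at PBE0-D3(BJ)/def2-TZVP//B3LYP-D3(BJ)/def2-SVP in the gas phase.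

Now the reaction energies, in the same order of levels. For the step as a whole the calculation finds a -29.0 kcal/mol reaction energy between the separate, relaxed molecules of the two sides, in electronic energy at B3LYP-D3(BJ)/def2-SVP in the gas phase. The first two single points show a -28.9 kcal/mol reaction energy between the separate, relaxed molecules of the two sides, in electronic energy at B3LYP-D3(BJ)/6-31G(d)//B3LYP-D3(BJ)/def2-SVP in the gas phase and a -22.6 kcal/mol reaction energy between the separate, relaxed molecules of the two sides, in electronic energy at B3LYP-D3(BJ)/def2-TZVP//B3LYP-D3(BJ)/def2-SVP in the gas phase. The other two show a -38.2 kcal/mol reaction energy between the separate, relaxed molecules of the two sides, in electronic energy at PBE0-D3(BJ)/def2-SVP//B3LYP-D3(BJ)/def2-SVP in the gas phase and a -33.3 kcal/mol reaction energy between the separate, relaxed molecules of the two sides, in electronic energy at PBE0-D3(BJ)/def2-TZVP//B3LYP-D3(BJ)/def2-SVP in the gas phase.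

How far does each barrier sit from the value at the geometry's own level? For the first single point, in electronic energy in the gas phase, the change from B3LYP-D3(BJ)/def2-SVP to B3LYP-D3(BJ)/6-31G(d)//B3LYP-D3(BJ)/def2-SVP moves the barrier, counted from the separated molecules, by 0.5 kcal/mol: the two values count as about the same. For the second, in electronic energy in the gas phase, the change from B3LYP-D3(BJ)/def2-SVP to B3LYP-D3(BJ)/def2-TZVP//B3LYP-D3(BJ)/def2-SVP raises the barrier, counted from the separated molecules, by 4.3 kcal/mol. For the third, in electronic energy in the gas phase, the change from B3LYP-D3(BJ)/def2-SVP to PBE0-D3(BJ)/def2-SVP//B3LYP-D3(BJ)/def2-SVP lowers the barrier, counted from the separated molecules, by 1.8 kcal/mol. For the fourth, in electronic energy in the gas phase, the change from B3LYP-D3(BJ)/def2-SVP to PBE0-D3(BJ)/def2-TZVP//B3LYP-D3(BJ)/def2-SVP raises the barrier, counted from the separated molecules, by 1.3 kcal/mol.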